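Two bonds have to be made in `C[CH:6]=[N+:3]=[N-:8].C[C:1]#[C:4]c1ccoc1>>C[C@@H:6]1[N:3]=[N:8][C:4](c2ccoc2)=[C:1]1C`: C6-C1 and N8-C4. One of them joins C6, the carbon of the diazo compound `C[CH:6]=[N+:3]=[N-:8]` that bears a methyl group and a hydrogen, to C1, the alkyne carbon of `C[C:1]#[C:4]c1ccoc1` that bears the second methyl group. The other joins N8, the terminal nitrogen, to C4, the alkyne carbon that bears the furan ring. N3 stands between C6 and N8 and carries the formal positive charge, while N8 carries the formal negative one. In the same step C6-N3 drops to a single bond and C1-C4 drops to a double bond. The product as drawn, `C[C:1]1=[C:4](c2ccoc2)[N:8]=[N:3][C@H:6]1C`, holds a new five-membered ring with two neighbouring nitrogens, and it carries no formal charges. C6 is a stereocentre there, bearing a hydrogen, a methyl group and the ring atoms N3 and C1. C1 keeps its methyl group, C4 keeps the furan ring, and both stay joined to each other. The furan ring is drawn the same on both sides of the arrow, so the changes are confined to C6, N3, N8, C1 and C4.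

As drawn, from left to right, this step is a 1,3-dipolar cycloaddition of a diazo compound to an alkyne.

Following this step along its path takes two conventions. What follows is electronic energy at B3LYP-D3(BJ)/def2-SVP in the gas phase, with each barrier counted from the complex of the two partners, wherever nothing else is named. Bond orders are Wiberg bond orders in the IAO basis and charges are IAO charges.

The atoms to watch are C6 and C1 on one side and N8 and C4 on the other. What lengths do C6-C1 and N8-C4 have near the start of the stretch in which they change? 1% into the stretch of the path in which the bonds change, the electronic energy at B3LYP-D3(BJ)/def2-SVP in the gas phase stands at 12.4 kcal/mol above the complex of the two partners; C6-C1 is 2.66 Å long (bond order 0.06), N8-C4 is 2.65 Å long (0.05).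

Where does the transition state lie? The transition state comes at 30% of the stretch of the path in which the bonds change. And how far have the bond changes come there? Judged by how far the bond changes have come at the transition state, 25% on average (under 40% early, over 60% late), the transition state is early; the per cent of the stretch says where it lies on the way, which is another measure.

How high is the barrier? The calculation finds a barrier of 19.4 kcal/mol above the complex of the two partners, in electronic energy at B3LYP-D3(BJ)/def2-SVP in the gas phase. Beside it stands a barrier of 21.3 kcal/mol above the complex of the two partners, in electronic energy at ωB97M-V/def2-TZVP//B3LYP-D3(BJ)/def2-SVP in the gas phase. Along the path the bonds change in one stage.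

What has become of C6-C1 and N8-C4 past the saddle point? 51% into the stretch of the path in which the bonds change, the electronic energy at B3LYP-D3(BJ)/def2-SVP in the gas phase stands at 11.0 kcal/mol above the complex of the two partners; C6-C1 is 1.98 Å long (bond order 0.63), N8-C4 is 2.16 Å long (0.50). The point at 51% of that stretch is not the path's end: its energy stands 60.4 kcal/mol above the minimum at the product end of the path. The step has a reaction energy that comes to -49.4 kcal/mol between the minima at the two ends of the path, in electronic energy at B3LYP-D3(BJ)/def2-SVP in the gas phase.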